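Which bonds have to be made and broken, between which labelled atoms, in the step `C/[N+:2]([O-:4])=[CH:1]/C1CC1.N#C[C:3](C#N)=[CH2:6]>>C[N:2]1[O:4][C:3](C#N)(C#N)[CH2:6][C@H:1]1C1CC1`?

As drawn, from left to right, this step is a 1,3-dipolar cycloaddition of a nitrone to an alkene.

Two bonds have to be made, C1-C6 and O4-C3. In the same step C1-N2 drops to a single bond, and C6-C3 drops to a single bond. The nitrone `C/[N+:2]([O-:4])=[CH:1]/C1CC1` supplies C1, N2 and O4. N2 bears a methyl group and the formal positive charge, O4 bears the formal negative charge, and C1 bears a cyclopropyl group and one hydrogen. The alkene `N#C[C:3](C#N)=[CH2:6]` supplies C3 and C6. C3 bears two cyano groups, and C6 is a methylene end with two hydrogens. The drawing pairs O4 with the cyano-bearing C3 and C1 with the methylene carbon C6. The product `C[N:2]1[O:4][C:3](C#N)(C#N)[CH2:6][C@H:1]1C1CC1` is a single molecule with a five-membered ring. Its formal charges are gone: N2 and O4 are neutral as drawn. C1 is a stereocentre in the product, drawn with one defined configuration.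

Energies, geometries and harmonic frequencies alike come from B3LYP-D3(BJ)/def2-SVP, gas phase; both reaction energies are differences between the separate, relaxed molecules of the two sides, product side less reactant side; in this class two molecules become one. This step's reaction energy is -22.7 kcal/mol in electronic energy and -19.3 kcal/mol with zero-point energy: a correction of +3.4 kcal/mol. Every vibration keeps some energy even at absolute zero, its zero-point energy; two molecules end as one, so free motion has turned into further vibrations, and the product side holds more zero-point energy. Taking every class together, over 22,029 computed steps in which two molecules become one, none larger than 28 non-hydrogen atoms, +4.5 kcal/mol is the median correction, and from +3.4 kcal/mol to +5.6 kcal/mol lie four in five; for a similar step of a class not counted here: add 4.5 kcal/mol to its electronic reaction energy; margin 1.1 kcal/mol. That margin comes from the classes counted, most of them cycloadditions, and holds less often outside them. For the 494 steps counted in this class alone the correction has a median of +4.2 kcal/mol and spans +3.6 kcal/mol to +4.7 kcal/mol in four cases of five; this step's own correction lies under that range. The reaction energy with zero-point energy of a further step of this class is estimated by its electronic reaction energy plus 4.2 kcal/mol, the margin being 0.6 kcal/mol (how far that range reaches from its median); it is the correction's spread that the margin measures: how accurate the reaction energy is at this level is another matter. For this step the coarser estimate is -18.2 kcal/mol, the computed value -19.3 kcal/mol: 1.1 kcal/mol away, inside the coarser rule's margin of 1.1 kcal/mol. Worked with the class's median, -22.7 kcal/mol plus 4.2 kcal/mol comes to -18.5 kcal/mol, 0.8 kcal/mol from the computed -19.3 kcal/mol, outside the class's margin of 0.6 kcal/mol; the nearer estimate is the class's.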